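What sits at the reacting atoms in this reaction? Read it off the drawing: `CC[O:2][CH2:3][CH:5]1C[CH2:9]1>>CC[O:2][CH:5]1C[CH2:9][CH2:3]1`. A class here gathers steps in which the same bonds change; in this step a carbon-carbon bond forms, a carbon-oxygen bond forms, a carbon-carbon bond breaks and a carbon-oxygen bond breaks; its fellow members are steps that start from one molecule, from two public data sets, recomputed here. For the class it counts which bonds change and which of them share an atom, nothing else in the molecule; no member has more than 10 non-hydrogen atoms.

Start with the reactant, ethyl cyclopropylmethyl ether. You have an ether oxygen, O2, that bears an ethyl group on one side and the methylene carbon C3 on the other. C3 is attached to C5, the one ring carbon that carries a substituent. C5 bears one hydrogen and belongs to a three-membered carbon ring, whose other members are C9 and an unlabelled methylene carbon. C9 bears two hydrogens.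

Which bonds must change? Two break: O2-C3, the carbon-oxygen bond of the side chain, and C5-C9, a bond of the three-membered ring. Two form: C3-C9 and O2-C5. And what is new in the product, ethoxycyclobutane? It has a four-membered carbon ring, closed by the new bond C3-C9, and C5 now bears the ethoxy group and one hydrogen, while C3 and C9 are ring methylene carbons. How do the reacting atoms stand at the saddle point? There O2, C3, C9 and C5 form a ring of four atoms.

Both barriers count from the minimum at the reactant end of the path, at B3LYP-D3(BJ)/def2-SVP, with geometries and harmonic frequencies of that level, as an ideal gas at 298.15 K and 1 atm; in this class one molecule passes through the saddle point. Three terms lead from the electronic barrier to the free energy of activation: zero-point energy, thermal enthalpy, and minus the temperature times the entropy, each as a change. This step has an electronic barrier of 88.9 kcal/mol; in free energy it stands at 84.4 kcal/mol: a correction of -4.5 kcal/mol. A lone molecule gives up neither its translation nor much of its rotation on the way up, so the entropy term stays small: -0.8 kcal/mol. 92 steps counted for the class: a median correction of -4.9 kcal/mol, four in five between -6.5 kcal/mol and -2.4 kcal/mol; this step's correction lies inside that range. With 4.9 kcal/mol taken off, the electronic barrier met the barrier in free energy within 2.5 kcal/mol in at least four of five counted steps; the same serves for a further step of the class. On this step the rule predicts 84.0 kcal/mol, the calculation finds 84.4 kcal/mol, 0.4 kcal/mol away, inside the margin.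

How often such an estimate holds was counted on some computed cases of the class; for further cases it may hold less often.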